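Start at the reactant end of the path, where no bond has begun to change, and take the reaction as drawn: `O=C(C(F)(F)F)[C:8]1=[CH:6][CH:3]=[CH:9]C[CH2:5]1>>O=C(C(F)(F)F)[C:8]1=[CH:5]C[CH2:9][CH:3]=[CH:6]1`. The step drawn here, read from left to right, is a [1,5]-sigmatropic hydrogen shift.

The reactant is a six-membered carbon ring carrying a trifluoromethyl ketone. Walk round the ring from the substituted carbon. C8 holds the carbonyl carbon of the ketone, and that carbonyl carbon holds the trifluoromethyl group. C8-C6 is a double bond, C6-C3 is a single bond and C3-C9 is a double bond. This gives a diene with the ketone on its end carbon, C8. C6, C3 and C9 carry one hydrogen each. From C9 the ring runs on to a methylene carbon with no label, then to C5, a second methylene, and C5 closes back onto C8. One of the two hydrogens on C5 is H5, the atom that travels.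

Now read off what has to change. C5, C8, C6, C3 and C9 make a chain of five carbons, with H5 on C5 at one end of it and C9 at the other. H5-C5 breaks and H5-C9 forms. That is the one bond broken and the one bond made. The rest of the change is a shift of double bonds along the chain. C5-C8 rises to a double bond. C8-C6 drops to a single bond. C6-C3 rises to a double bond. C3-C9 drops to a single bond.

The product is again a six-membered carbon ring with two double bonds, now C5-C8 and C6-C3. C5 carries one hydrogen, and C9 has become a methylene with the former H5 as one of its two hydrogens. The ketone stands on C8 in both structures, but in the product C8 is an inner carbon of the diene C5, C8, C6, C3. The carbonyl group and the trifluoromethyl group keep all their bonds. The two carbons that trade H5, C5 and C9, are both bonded to the unlabelled methylene carbon, in the reactant and in the product alike.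

A bond's progress is the share made of its change in Wiberg bond order from end to end of the path; the energies, electronic, in the gas phase, at B3LYP-D3(BJ)/def2-SVP, count from the minimum at the reactant end of the path. The step has a barrier of 45.2 kcal/mol and a reaction energy of +3.6 kcal/mol. The saddle point has H5-C9 at 1.49 Å (bond order 0.45) and H5-C5 at 1.51 Å (bond order 0.43). At the saddle point the two forming and breaking bonds have come 51% of their way on the mean; its class, 508 steps computed alike, has a median of 49%, with eight of ten from 47% to 51%: this step lies at the upper edge of that span, within a point of its end. These steps split at their median reaction energy, -3.4 kcal/mol: the half with the lower reaction energies has its saddle points at a median of 49%, the other half at 50%: within a point of each other: in this class the two halves do not part; this step is of the half with the higher reaction energies. Three classes computed alike, in the order of their median reaction energies, each with that median and with the median of how far the bonds have come at its saddle points: a retro-Diels-Alder loss of dinitrogen from a 3,6-dihydropyridazine to a diene, 274 steps: -31.5 kcal/mol, 38%; a 1,3-dipolar cycloaddition of a sulfine (a thiocarbonyl oxide) to an alkene, 299 steps: -30.6 kcal/mol, 37%; this step's class, 508 steps: -3.4 kcal/mol, 49%. Within 2 points of the median of this step's class: there lie eight of ten or more of its steps, and so much a next step of the class has to allow for. At the more reliable ωB97M-V/def2-TZVP the median reaction energy for the 1,3-dipolar cycloaddition of a sulfine to an alkene would be about -27 kcal/mol in place of -30.6 kcal/mol.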